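A: The forecaster thought first of a four-electron ring closure on seeing `[H]/[N:3]=[C:6](O)\[C:9](C)=[CH:5]\C`. The chain runs N3, C6, C9, C5, and the two ends have to meet.

B: What do the drawn structures say must happen?

A: C5-N3 forms, and that closes a ring of four atoms, giving `C[C@H:5]1[NH:3][C:6](O)=[C:9]1C`. C9-C5 drops to a single bond. C6-C9 rises to a double bond. C6-N3 drops to a single bond. C6 carries the hydroxyl group throughout, and C9 and C5 each carry a methyl group.

B: How did the forecaster get from there to a barrier?

A: The forecaster reasoned that the open conjugated chain would be comfortable and that the small ring with its double bond would be costly to build. It reasoned that the closure should therefore run uphill in energy. The forecaster judged that the hydroxyl and methyl groups would do little for the electronics of the bond-forming event. The forecaster concluded that a closure of this kind should be intrinsically difficult, and it guessed its barrier on that ground.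

B: And the look of the transition state?

A: The forecaster argued that an uphill step should have a transition state resembling the product, so it guessed a late one. For the new bond, the forecaster thought that nitrogen at one terminus would make the forming contact shorter than in an all-carbon closure.

B: Then geometry before energy. Where do the two ends stand at the saddle point?

A: The calculation gives a C5-N3 distance of 2.10 Å at the transition state, against a C5-N3 distance of 1.51 Å at the product end of the path. On the course of the path, the path runs in one stage.

B: A distance alone says nothing of how much bonding there is. What do the bond orders show?

A: A word on definitions: the bond orders are of Wiberg's kind, in the IAO basis and the charges are IAO charges, at B3LYP-D3(BJ)/def2-SVP. The calculation gives a bond order of 0.59 for C5-N3 at the transition state, and C5-N3 has covered 60% of the way to its product bond order.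

B: And the three bonds of the old chain?

A: The calculation finds a bond order of 1.26 for C9-C5, a bond order of 1.47 for C6-C9 and a bond order of 1.29 for C6-N3.

B: Does charge move between the ends?

A: The calculation has N3 with a charge of -0.47 e at the reactant end of the path and N3 with a charge of -0.48 e at the transition state. For the carbon end it has C5 with a charge of -0.11 e at the reactant end of the path and C5 with a charge of -0.02 e at the transition state.

B: Now the energies. How are they counted?

A: Throughout, energies are given in electronic energy at ωB97M-V/def2-TZVP//B3LYP-D3(BJ)/def2-SVP in the gas phase, unless something else is named, and a barrier is counted from the minimum at the reactant end of the path. The calculation gives a barrier of 53.9 kcal/mol in electronic energy above the minimum at the reactant end of the path at ωB97M-V/def2-TZVP//B3LYP-D3(BJ)/def2-SVP in the gas phase.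

B: And across the whole step?

A: The calculation gives a reaction energy of 18.1 kcal/mol in electronic energy between the minima at the two ends of the path at ωB97M-V/def2-TZVP//B3LYP-D3(BJ)/def2-SVP in the gas phase.

B: Take the guesses one at a time, starting with the distance.

A: On the new bond, the blind forecast of 2.05 Å for C5-N3 at the transition state came out 0.05 Å too short, which counts as a hit.

B: The place of the transition state?

A: On that point, the blind forecast that the transition state would be late does not hold: the transition state is central.

B: And the height?

A: On the height, the blind forecast of 44.0 kcal/mol for the barrier in electronic energy above the minimum at the reactant end of the path at ωB97M-V/def2-TZVP//B3LYP-D3(BJ)/def2-SVP in the gas phase came out 9.9 kcal/mol too low.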